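Before anything is claimed about this step, the drawing has to be read: `Fc1ccccc1[NH2+:7][BH3-:5].FC[CH:6]=[O:1]>>Fc1ccccc1[NH:7][BH2:5].FC[CH2:6][OH:1]`. Partner A is `[BH3-:5][NH2+:7]c1ccccc1F`, which bears H7, H5, B5 and N7, and partner B is `[O:1]=[CH:6]CF`, which bears O1 and C6. N7 carries a phenyl ring with a fluorine on the ring carbon next to the point of attachment, and N7 is bonded directly to B5. C6 is an aldehyde carbon, and its neighbour is a methylene carbon bearing fluorine. H7 sits on N7, and H5 sits on B5.

As drawn, from left to right, this step is a transfer of two hydrogens from an amine borane to a carbonyl group.

Which bonds have to change? H7-O1 and H5-C6 form, H7-N7 and B5-H5 break, and the C6-O1 double bond drops to a single bond. B5 and N7 stay joined in the product.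

What can be said from the structures alone? The forecaster reasoned that the fluorinated ring would make the boron less hydridic. It reasoned that the fluorine next to the carbonyl would make C6 a better hydride acceptor. The forecaster concluded that the transfer from boron to carbon should be the part furthest along at the saddle, and that the proton shift from nitrogen to oxygen would lag. B5-H5 should therefore stand further along than H7-O1. The forecaster guessed one length for B5-H5 and one for H7-O1 at the saddle. The aryl group on nitrogen should raise the barrier, while the fluorine on the aldehyde should lower it. The forecaster guessed a figure for the barrier from these two pulls.

What has to be known next is the shape of the saddle point. The optimised structure has lengths of 1.42 Å for H7-O1 and 1.41 Å for H5-C6 and 1.12 Å for H7-N7 and 1.35 Å for B5-H5 at the transition state. The forecast of 1.45 Å for H7-O1 turned out 0.03 Å too long, which counts as a hit. The forecast of 1.38 Å for B5-H5 turned out 0.03 Å too long, which counts as a hit. For scale, the calculation has H7-N7 measuring 1.03 Å at the reactant end of the path and B5-H5 measuring 1.22 Å. The two new bonds settle at H7-O1 measuring 0.97 Å at the product end of the path and H5-C6 measuring 1.11 Å.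

How far has each bond come? For this question, bond orders are Wiberg bond orders in the IAO basis and charges are IAO charges, at B3LYP-D3(BJ)/def2-SVP. H7-O1 has covered 24% of the way to its product bond order at the transition state, and B5-H5 has covered 45% of the way to its product bond order. On the standing of these two bonds, the blind forecast that B5-H5 would be further along than H7-O1 at the transition state holds: at the transition state, H7-O1 is less advanced than B5-H5. The remaining pair still needs checking: H5-C6 has covered 42% of the way to its product bond order at the transition state, and H7-N7 has covered 24% of the way to its product bond order. Do the two bonds at H7 change as a pair? Along the path H7-O1 and H7-N7 change together. Where on the path does the saddle lie? This is an early transition state, and on average the four forming and breaking bonds stand at 34% of their change in bond order at the transition state.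

What motion carries the system across? The saddle point has a single imaginary frequency of 575i cm-1, and of the stretching of the four forming and breaking bonds in the imaginary mode, H5-C6 makes up 47%. Which partner gives electrons? Partner A has given up 0.27 e of charge at the transition state, and partner B has taken up 0.27 e of charge at the transition state.

Only now do energies come in. What follows is electronic energy at ωB97M-V/def2-TZVP on geometries from B3LYP-D3(BJ)/def2-SVP in the gas phase, with each barrier counted from the complex of the two partners, wherever nothing else is named. What does it cost to bend each partner into its shape at the saddle? The electronic distortion energy of partner B at B3LYP-D3(BJ)/def2-SVP in the gas phase, 12.4 kcal/mol, is smaller than that of partner A, 16.2 kcal/mol. Against that cost stands an electronic interaction energy of -34.5 kcal/mol between the two distorted partners at the transition state at B3LYP-D3(BJ)/def2-SVP in the gas phase.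

How high is the climb, and how much of the answer hangs on the method? The barrier in electronic energy above the complex of the two partners in the gas phase, always with the saddle point and the minima on both sides as optimised at B3LYP-D3(BJ)/def2-SVP, comes to 6.6 kcal/mol at B3LYP-D3(BJ)/def2-SVP, 10.2 kcal/mol at B3LYP/6-31G(d), 9.6 kcal/mol at M06-2X/def2-TZVP, 5.6 kcal/mol at PBE0-D3(BJ)/def2-TZVP and 11.5 kcal/mol at ωB97M-V/def2-TZVP. The blind forecast of 16.0 kcal/mol for the barrier in electronic energy above the complex of the two partners at ωB97M-V/def2-TZVP//B3LYP-D3(BJ)/def2-SVP in the gas phase turned out 4.5 kcal/mol too high.

Where does the step end? The path closes with a reaction energy of -23.1 kcal/mol between the minima at the two ends of the path, in electronic energy at ωB97M-V/def2-TZVP//B3LYP-D3(BJ)/def2-SVP in the gas phase.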